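The bonds that have to be made and broken stand between the labelled atoms of `Br[C:2]1=[CH:9][C@H:8]2O[C@@H:6]1[CH:5]=[CH:3]2>>Br[c:2]1[cH:9][cH:8]o[cH:6]1.[CH:3]#[CH:5]`. The step drawn here, read from left to right, is a retro-Diels-Alder loss of an alkyne from a 7-oxanorbornadiene to a furan. Two bonds have to break, C8-C3 and C6-C5, and no bond forms between atoms that are unbonded in the reactant. Four further bonds change their order: C8-C9, C2-C6 and C5-C3 gain order, and C9-C2 loses it.

The reactant `Br[C:2]1=[CH:9][C@@H:8]2[CH:3]=[CH:5][C@H:6]1O2` is a bicycle of six carbon atoms and one oxygen atom. C6 and C8 are its bridgeheads, and each of them carries one hydrogen and a bond to the bridging oxygen. Two further bridges, each of two carbon atoms, join them. In one bridge, C6 is bonded to C2 and C8 to C9, with a double bond C9-C2; bromine sits on C2 and hydrogen on C9. In the other bridge, C6 is bonded to C5 and C8 to C3, with a double bond C5-C3 and one hydrogen on each of these two carbon atoms. The six carbon atoms make up a six-membered ring, and the oxygen closes two five-membered rings across it.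

C8-C3 and C6-C5 break, and one molecule gives two. The bridge of C5 and C3 departs as ethyne, `[CH:3]#[CH:5]`: C5-C3 rises to a triple bond, and each carbon atom keeps its hydrogen. In the remaining fragment, `Br[c:2]1[cH:9][cH:8]o[cH:6]1`, C9-C2 drops to a single bond, while C8-C9 and C2-C6 each rise to a double bond. This gives a five-membered furan ring, in which bromine stays on C2 and both carbon-oxygen bonds remain in place.

In this class one molecule passes through the saddle point; level, geometries and harmonic frequencies: B3LYP-D3(BJ)/def2-SVP, gas phase; both barriers count from the reactant at its lowest located minimum. Vibrations keep half a quantum each even at absolute zero: the zero-point energy; its change on the way to the saddle point goes into the barrier. A correction of -3.2 kcal/mol leads from 37.3 kcal/mol in electronic energy to 34.1 kcal/mol with zero-point energy. 196 reactions counted for the class: a median correction of -2.9 kcal/mol, four in five between -3.4 kcal/mol and -2.3 kcal/mol. A margin of 0.6 kcal/mol around the electronic barrier less 2.9 kcal/mol took in at least four in five of these reactions: keep it for a further reaction. 37.3 kcal/mol less 2.9 kcal/mol leaves 34.4 kcal/mol; computed: 34.1 kcal/mol; the gap, 0.3 kcal/mol, lies inside the margin.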